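`[BH3-:6][NH3+:7].C1COC([CH:3]=[O:4])O1`

H7-O4 forms, H6-C3 forms, H7-N7 breaks and B6-H6 breaks, and in the same step C3-O4 drops to a single bond. The two transferred hydrogens come from `[BH3-:6][NH3+:7]`, in which one boron atom and one nitrogen atom are joined to each other and each carries three hydrogens. As drawn, it has a formal negative charge on B6 and a formal positive charge on N7. H6 is one of the three hydrogens on B6, and H7 is one of the three on N7. The other two hydrogens on each of these atoms stay where they are.

The partner is `[O:4]=[CH:3]C1OCCO1`, an aldehyde. Its carbonyl group consists of C3, which carries one hydrogen, and O4, which carries none. The remaining substituent on C3 is a dioxolane ring, attached through the ring carbon that lies between the two ring oxygens. The ring is five-membered, built from two oxygens and three carbons, and two of those carbons are methylene groups joined to each other. The ring carbon bearing the carbonyl group has two oxygen neighbours, one carbon neighbour and one hydrogen.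

Two molecules come out of the step. In `[BH2:6][NH2:7]`, aminoborane, B6 and N7 remain joined, with two hydrogens on each and no formal charge as drawn. The other product, `[OH:4][CH2:3]C1OCCO1`, is an alcohol: C3 carries the former H6 beside its original hydrogen and is now a methylene carbon, and O4 carries the former H7 as a hydroxyl group. The dioxolane ring keeps all of its bonds and stays attached to C3 through the same ring carbon, and the product is a hydroxymethyl group on that carbon. H7 and H6 start on the neighbouring atoms N7 and B6 and end on the neighbouring atoms O4 and C3.

This reaction's class has a card, which rests on 43 reactions of our own computing; each is, as drawn, a transfer of two hydrogens from an amine borane to a carbonyl group, and has a path that joins its two ends; all of them pair ammonia borane or an amine borane with an aliphatic aldehyde. A barrier counts from the separated molecules; all energies are electronic, at ωB97M-V/def2-TZVP//B3LYP-D3(BJ)/def2-SVP in the gas phase. The card's median barrier is 2.9 kcal/mol, and eight of ten of its barriers lie between 0.8 kcal/mol and 5.4 kcal/mol. With each member left out in turn, the median of the others misses its barrier by 1.8 kcal/mol on the mean and comes within two kcal/mol for 65% of them. This reaction's own estimate, made without it, is 3.2 kcal/mol. The barrier from the calculation itself is -0.1 kcal/mol. Against the card's middle eight tenths this barrier lies under the span's lower end. The estimate is 3.3 kcal/mol too high; this miss is larger than the card's mean error, 1.8 kcal/mol. At the saddle point, H7-O4 measures 1.33 Å to 1.41 Å in eight of ten of the card's reactions, 1.38 Å by the card's estimate and 1.40 Å in the calculation; H6-C3 measures 1.36 Å to 1.42 Å in eight of ten of the card's reactions, 1.39 Å by the card's estimate and 1.39 Å in the calculation; H7-N7 measures 1.13 Å to 1.16 Å in eight of ten of the card's reactions, 1.14 Å by the card's estimate and 1.13 Å in the calculation; B6-H6 measures 1.35 Å to 1.38 Å in eight of ten of the card's reactions, 1.37 Å by the card's estimate and 1.37 Å in the calculation. Judged by how far the bond changes have come, the transition state is early.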